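`C[N:5]1[C:3](=O)[CH:8](C)[C:9]1=O`

The four-membered ring of the reactant holds one nitrogen and three carbons: N5 carries a methyl group, C3 and C9 are carbonyl carbons on either side of N5, each with its own exocyclic oxygen, and C8, between the two carbonyl carbons, bears one hydrogen and a methyl group. The reaction as drawn is `C[N:5]1[C:3](=O)[CH:8](C)[C:9]1=O>>C[CH:8]=[C:3]=O.C[N:5]=[C:9]=O`. A class means here the same pattern of bonds that form, break or change their order, between the same elements; its members are steps of two public data sets, computed anew. The reactant is a cyclic imide, with N5 flanked by its two carbonyl groups. One molecule enters the step and two molecules leave it, and no atom on either side of the arrow carries a formal charge. Of the four ring atoms, N5 is the one that is not carbon, C8 is the one that bears a hydrogen, and C3 and C9 carry oxygen. All four ring bonds change. C8-C9 breaks and N5-C3 breaks; these two bonds lie opposite each other in the ring. The other opposite pair stays in place with a new order: C8-C3 rises to a double bond and N5-C9 rises to a double bond. The ring is gone from the products. One product is methylketene, in which C3 bears a double bond to C8 beside its double bond to oxygen, and C8 keeps its hydrogen and its methyl group. The other is methyl isocyanate, in which C9 bears a double bond to N5 beside its double bond to oxygen, and N5 keeps its methyl group. At the saddle point the reacting atoms N5, C3, C8 and C9 form a ring of four atoms. Both barriers are electronic energies in the gas phase, counted from the minimum at the reactant end of the path, on geometries from B3LYP-D3(BJ)/def2-SVP. 54.1 kcal/mol at M06-2X/def2-TZVP, 55.9 kcal/mol at ωB97M-V/def2-TZVP: this step's barrier moves by +1.8 kcal/mol between the two. The 85 steps of its class computed alike show +0.6 kcal/mol in the median for that change, eight of ten between -0.3 kcal/mol and +1.7 kcal/mol: this step lies over the upper end of that span. A next step of this class computed alike: its barrier at M06-2X/def2-TZVP plus the class's median, give or take 1.1 kcal/mol, is what to expect at ωB97M-V/def2-TZVP: it held in eight of ten or more of these steps. For this step the sum is 54.7 kcal/mol and the barrier at ωB97M-V/def2-TZVP 55.9 kcal/mol: 1.2 kcal/mol apart, outside the allowance; with nothing added the two barriers lie 1.8 kcal/mol apart; this step is one of the 85 steps counted.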